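`COC(=O)C[C:3]#[N+:7][S-:5].c1csc([C:1]#[CH:2])c1`

Two bonds have to be made here, C3-C2 and S5-C1, and the drawing marks none as broken outright: `COC(=O)C[C:3]#[N+:7][S-:5].c1csc([C:1]#[CH:2])c1>>COC(=O)C[c:3]1[n:7][s:5][c:1](-c2cccs2)[cH:2]1`. Let us read the left side slowly, one atom at a time. In one partner, C3 carries a methylene group, and that methylene carries the ester group. C3 is joined to N7 by a triple bond, N7 bears the formal positive charge, and N7 is joined to S5, which bears the formal negative charge. In the other partner, C1 and C2 share a triple bond, C1 carries the thiophene ring, and C2 carries a hydrogen.

Now the right side. C3 still holds the methylene group, C1 still holds the thiophene ring, S5 is bonded to C1, and C2 stands between C1 and C3. The product as drawn holds a new five-membered ring, and sulfur and nitrogen stand next to each other in it. Let us name its members: C3, N7 and S5 come from one partner, C1 and C2 from the other. C3-N7 and C2-C1 are drawn triple on the left, and on the right both belong to that ring. The ester group and the thiophene ring carry none of the labelled atoms.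

The step drawn here, read from left to right, is a 1,3-dipolar cycloaddition of a nitrile sulfide to an alkyne.

We want two things from the calculation: where along the path the transition state lies, and how high the barrier is. Two conventions go in the corner of the board. Barriers are counted from the complex of the two partners; unless something else is named they are given in electronic energy, in the gas phase, at B3LYP-D3(BJ)/def2-SVP. Bond orders are Wiberg bond orders in the IAO basis.

We follow the path from the reactant end and look at the pairs C3 with C2 and S5 with C1, and in the calculation at 2% of the stretch of the path in which the bonds change the electronic energy at B3LYP-D3(BJ)/def2-SVP in the gas phase is 13.7 kcal/mol above the complex of the two partners, with C3-C2 at 2.54 Å (bond order 0.07), S5-C1 at 3.09 Å (0.06).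

Where does the transition state lie? The transition state lies at 17% of the stretch of the path in which the bonds change. Judged by how far the bond changes have come, the transition state is early.

How high does that transition state stand? The calculation gives a barrier in electronic energy above the complex of the two partners at B3LYP-D3(BJ)/def2-SVP in the gas phase that comes to 16.2 kcal/mol. Right beside it we set a barrier in electronic energy above the complex of the two partners at ωB97M-V/def2-TZVP//B3LYP-D3(BJ)/def2-SVP in the gas phase that comes to 19.2 kcal/mol.

Along the path the bonds change in one stage.

We look again at C3-C2 and S5-C1, the bonds that the new ring needs: at 50% of the stretch of the path in which the bonds change the electronic energy at B3LYP-D3(BJ)/def2-SVP in the gas phase is 10.5 kcal/mol below the complex of the two partners, with C3-C2 at 1.62 Å (bond order 0.94), S5-C1 at 2.68 Å (0.59). At 50% of that stretch the path is not yet at its end: the energy there lies 62.4 kcal/mol above the minimum at the product end of the path. The step as drawn comes with a reaction energy of -72.9 kcal/mol in electronic energy between the minima at the two ends of the path at B3LYP-D3(BJ)/def2-SVP in the gas phase.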